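Student: How does the cyano group get from oxygen to carbon in this step, and how high is the barrier?

Tutor: Let us read the drawn structures. The reactant is `C[C:3]([O:2][C:9]#N)=[CH2:7]`. C3 carries a methyl group, the oxygen O2 and a double bond to the methylene carbon C7. O2 in turn carries C9, the carbon of a cyano group. The product is `C[C:3](=[O:2])[CH2:7][C:9]#N`. There C3 has a carbonyl oxygen, O2, and C7 is a methylene group bonded to both C3 and C9.

Setting the two drawings side by side gives the list of changes. O2-C9 breaks. C7-C9 forms. C3-C7 drops to a single bond. C3-O2 rises to a double bond. The nitrogen stays on C9 and the methyl group stays on C3. The reacting atoms O2, C3, C7 and C9 make a ring of four atoms at the transition state.

What would one guess with nothing but these drawings? A forecaster who saw only the structures reasoned that the cyano group could carry negative charge as it leaves O2. It pictured the remaining three-atom unit taking on positive character, which the methyl group on C3 should support. The forecaster expected a polar transition state, with C9 about as distant from O2 as from C7 and both partial bonds long. It reasoned that the bond from O2 to C9 would have given up the greater part of its bond order, while the new bond to C7 would be only partly made, so the breaking bond should be further along. The forecaster argued that a shift forced into so small a ring should cost a good deal of energy in spite of the polar help.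

Now to the saddle point itself. The calculation gives O2-C9 at 1.30 Å in the reactant as the data set optimised it, and next to that O2-C9 at 1.51 Å at the transition state. On this breaking bond: the forecast of 1.95 Å for O2-C9 is 0.44 Å longer than the calculated value. For the new bond the calculation gives C7-C9 at 1.89 Å, which can be set beside C7-C9 at 1.46 Å in the product as the data set optimised it. On this forming bond: the blind forecast of 2.15 Å for C7-C9 at the transition state is 0.26 Å longer than the calculated value.

Lengths alone do not tell how much bonding there is. A word on definitions: bond orders are Wiberg bond orders in the IAO basis and charges are IAO charges, at B3LYP-D3(BJ)/def2-SVP on the data set's geometries. The calculation finds an O2-C9 bond order of 0.77 at the transition state and a C7-C9 bond order of 0.52. Expressed as shares: O2-C9 stands at 34% of its change in bond order, and C7-C9 stands at 49% of its change in bond order. The guess that O2-C9 would have given up the greater part of its bond order did not hold. On the comparison of the two bonds: the blind forecast that O2-C9 would be further along than C7-C9 at the transition state has the numbers leaning against it: they put C7-C9 ahead, though not by enough on every measure for a firm call. The two bonds within the three-atom unit come out with a C3-C7 bond order of 1.31 at the transition state and a C3-O2 bond order of 1.31. As an overall measure, the two forming and breaking bonds have made 41% of their change in bond order on average, and the saddle point is central.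

Does charge pile up anywhere in the ring? For the migrating carbon the calculation gives C9 with a charge of 0.30 e in the reactant as the data set optimised it and C9 with a charge of 0.20 e at the transition state. For the oxygen it gives O2 with a charge of -0.26 e in the reactant as the data set optimised it and O2 with a charge of -0.26 e at the transition state. The methylene carbon appears as C7 with a charge of -0.35 e in the reactant as the data set optimised it and C7 with a charge of -0.41 e at the transition state.

Only now the energies, and a convention comes with them: energies are given in electronic energy with zero-point energy at B97-D3/def2-mSVP in the gas phase, unless something else is named, and a barrier is counted from the reactant as the data set optimised it. The data set of Grambow, Pattanaik and Green gives the geometries and the energies at B97-D3/def2-mSVP; ours, on these geometries, are the bond orders, the charges and any energy named at B3LYP-D3(BJ)/def2-SVP; for the saddle point the set checked that the motion of the imaginary mode fits the bonds that change, and it reports no path followed down from it. The data set lists this step in the opposite direction: the side told here as the reactant is the one that it lists as the product, and the barrier told here is counted from the data set's own energies of the saddle point and of that side.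

For the height of the step the calculation gives a 51.0 kcal/mol barrier in electronic energy with zero-point energy at B97-D3/def2-mSVP in the gas phase (above the reactant as the data set optimised it). On the barrier: the blind forecast of 37.0 kcal/mol for the barrier in electronic energy with zero-point energy at B97-D3/def2-mSVP in the gas phase (above the reactant as the data set optimised it) lies 14.0 kcal/mol under the calculated value. Comparing the two sides, the calculation gives a -26.2 kcal/mol reaction energy in electronic energy with zero-point energy at B97-D3/def2-mSVP in the gas phase (between the two sides as the data set optimised them). For the way back it gives a 77.2 kcal/mol reverse barrier in electronic energy with zero-point energy at B97-D3/def2-mSVP in the gas phase (above the product as the data set optimised it).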